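In `CC[N+:8](=[CH2:4])[O-:2].C/[CH:6]=[N:5]/C>>CC[N:8]1[CH2:4][C@@H:6](C)[N:5](C)[O:2]1`, two bonds have to be made, C4-C6 and O2-N5. What else changes in the drawing? C4-N8 drops to a single bond, and C6-N5 drops to a single bond as well. The drawing shows no bond broken outright, and the ring that closes holds five atoms: N8, C4, C6, N5 and O2. As drawn, from left to right, this step is a 1,3-dipolar cycloaddition of a nitrone to an imine. This way round is computed here as a rival to the other one; whether partners of these two kinds take it in an experiment is not said here. The transition state of this step is exo.

A drawing gives no energy, and the phrase "the barrier" can stand for several correct numbers of one saddle point. What has to be known, then? How high does the saddle point stand, counted from where, and with which method?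

A convention has to come first: what follows is electronic energy at ωB97M-V/def2-TZVP on geometries from B3LYP-D3(BJ)/def2-SVP in the gas phase wherever nothing else is named, with each barrier counted from the separated molecules. So how high does it stand? The calculation gives a barrier of 28.4 kcal/mol in electronic energy above the separated molecules at ωB97M-V/def2-TZVP//B3LYP-D3(BJ)/def2-SVP in the gas phase.

Is that starting point beyond question? The two partners also form a complex, and a count can begin at that minimum. From that complex, the same saddle point carries a barrier of 33.0 kcal/mol in electronic energy above the complex of the two partners at ωB97M-V/def2-TZVP//B3LYP-D3(BJ)/def2-SVP in the gas phase. How far apart do the two zeros lie where the structures were optimised? Counted from the complex of the two partners the barrier in electronic energy at B3LYP-D3(BJ)/def2-SVP in the gas phase is 7.8 kcal/mol higher than counted from the separated molecules. Keep basis-set superposition in mind: with a double-zeta basis, partners that sit close use each other's basis functions, so the complex and the saddle point both come out a few kcal/mol too low relative to the separated molecules.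

Now the method has to be examined. What becomes of the number when the structures stay as they are and the energy alone is taken by another method? Keeping the structures of the saddle point and of the minima on both sides as B3LYP-D3(BJ)/def2-SVP gave them, the barrier in electronic energy above the separated molecules in the gas phase is 22.0 kcal/mol at B3LYP-D3(BJ)/def2-SVP, 27.3 kcal/mol at B3LYP-D3(BJ)/def2-TZVP, 28.0 kcal/mol at M06-2X/6-311+G(d,p), 26.8 kcal/mol at ωB97X-D/6-311+G(d,p) and 28.4 kcal/mol at ωB97M-V/def2-TZVP.

Each shift still has to be stated against the method that made the geometries. Taking one method at a time, in electronic energy in the gas phase, the change from B3LYP-D3(BJ)/def2-SVP to B3LYP-D3(BJ)/def2-TZVP//B3LYP-D3(BJ)/def2-SVP raises the barrier, counted from the separated molecules, by 5.3 kcal/mol. Next, in electronic energy in the gas phase, the change from B3LYP-D3(BJ)/def2-SVP to M06-2X/6-311+G(d,p)//B3LYP-D3(BJ)/def2-SVP raises the barrier, counted from the separated molecules, by 6.0 kcal/mol. Then, in electronic energy in the gas phase, the change from B3LYP-D3(BJ)/def2-SVP to ωB97X-D/6-311+G(d,p)//B3LYP-D3(BJ)/def2-SVP raises the barrier, counted from the separated molecules, by 4.8 kcal/mol.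

One question remains: where does the step lead once the ring has closed? The step has a reaction energy of 12.7 kcal/mol in electronic energy between the minima at the two ends of the path at B3LYP-D3(BJ)/def2-SVP in the gas phase. It also has a reaction energy of 6.5 kcal/mol in electronic energy between the minima at the two ends of the path at ωB97M-V/def2-TZVP//B3LYP-D3(BJ)/def2-SVP in the gas phase.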